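In `c1ccc([N-:4][N+:7]#[CH:8])cc1.C1C[C:1](=[O:9])C1>>c1ccc([N:4]2[N:7]=[CH:8][O:9][C:1]23CCC3)cc1` two bonds have to form, C8-O9 and N4-C1, while C8-N7 drops to a double bond and O9-C1 drops to a single bond. As drawn, from left to right, this step is a 1,3-dipolar cycloaddition of a nitrile imine to a carbonyl group.

Take the nitrile imine. Its chain runs C8, N7, N4. C8 is the terminal carbon: it carries one hydrogen and is triple-bonded to N7. N7 has the formal plus charge and bears nothing beyond its two chain neighbours. N4 has the formal minus charge and carries an unsubstituted phenyl ring. The two formal charges cancel, so the molecule is neutral overall.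

The other molecule is cyclobutanone, a ring of four carbons with C1 as its carbonyl carbon. O9 is double-bonded to C1 and bears nothing else. C1 has no hydrogen: besides O9 it carries two ring methylene groups, and a third methylene group links those two.

The pairing as drawn: the carbon end of the chain, C8, meets the carbonyl oxygen, O9, and the nitrogen end, N4, meets the carbonyl carbon, C1. At the saddle point the reacting atoms C1, O9, C8, N7 and N4 form a ring of five atoms.

New in the product is a ring of five atoms, closed by N4-C1 and C8-O9, which shares C1 with the cyclobutane ring. C1 is now a spiro centre and bears O9 and N4. C8 keeps its hydrogen and now bears O9. N4 keeps the phenyl ring and stays joined to N7, and the formal charges are gone.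

Both barriers are electronic energies in the gas phase, counted from the separated molecules, on geometries from B3LYP-D3(BJ)/def2-SVP. This step's barrier is 5.8 kcal/mol at B3LYP-D3(BJ)/def2-SVP and 8.9 kcal/mol at B3LYP-D3(BJ)/def2-TZVP: it moves by +3.1 kcal/mol. Of its class 35 steps are computed alike: for them that move has a median of +2.9 kcal/mol, and eight of ten lie between +2.4 kcal/mol and +4.7 kcal/mol: this step lies inside that span. In eight of ten or more of these steps the class's median, added to the barrier at B3LYP-D3(BJ)/def2-SVP, gave the barrier at B3LYP-D3(BJ)/def2-TZVP to within 1.8 kcal/mol: on a next step of the class computed alike allow for that much. For this step the sum is 8.7 kcal/mol and the barrier at B3LYP-D3(BJ)/def2-TZVP 8.9 kcal/mol: 0.2 kcal/mol apart, within the allowance; taken as it is, the barrier at B3LYP-D3(BJ)/def2-SVP misses that at B3LYP-D3(BJ)/def2-TZVP by 3.1 kcal/mol; this step is itself among the 35 steps counted.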